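The forecaster thought at once of the nitrogen lone pair when these two structures came up. Here they are: `CC[C:6](=O)[O:5]/[C:3](C)=[N:2]/C(F)F>>CC[C:6](=O)[N:2](C(F)F)[C:3](C)=[O:5]`. As drawn, from left to right, this step is a Mumm rearrangement.

Read the left side with me. N2 carries the difluoromethyl group and is double-bonded to C3. C3 also carries a methyl group and O5, and O5 is joined to the acyl carbon C6, which bears the ethyl group. What has to change? N2-C6 forms and O5-C6 breaks, C3-O5 rises to a double bond, and C3-N2 drops to a single bond.

The forecaster pictured N2 attacking C6 through a cyclic transition state running over O5, C6, N2 and C3. How high would that barrier be? The forecaster reasoned that the difluoromethyl group would weaken N2 as a nucleophile and raise the barrier. It also reasoned that the attack on C6 could not reach its preferred angle. And the lengths? Both bonds should be stretched beyond a single bond at the transition state. The forecaster reasoned that a carbon-nitrogen bond would be intrinsically longer than a carbon-oxygen bond at comparable bond order, and it expected N2-C6 to be the longer of the two. What about the look of the transition state? The weakened nucleophile should push it toward the product, and the driving force should pull it the other way. The forecaster concluded that it would be central.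

Now turn to the calculation, and first to its terms: energies are given in free energy (low modes after Grimme, 1 M) at ωB97M-V/def2-TZVP//B3LYP-D3(BJ)/def2-SVP in the gas phase and a barrier is counted from the reactant at its lowest located minimum, unless something else is named.

How high is the climb? The calculation gives an 18.3 kcal/mol barrier at ωB97M-V/def2-TZVP//B3LYP-D3(BJ)/def2-SVP in the gas phase, in free energy (low modes after Grimme, 1 M), above the reactant at its lowest located minimum. The blind forecast of 25.0 kcal/mol for the barrier in free energy (low modes after Grimme, 1 M) above the reactant at its lowest located minimum at ωB97M-V/def2-TZVP//B3LYP-D3(BJ)/def2-SVP in the gas phase came out 6.7 kcal/mol too high. For the step as a whole you get a -11.4 kcal/mol reaction energy at ωB97M-V/def2-TZVP//B3LYP-D3(BJ)/def2-SVP in the gas phase, in free energy (low modes after Grimme, 1 M), between the reactant and the product, each at its lowest located minimum.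

Take the new bond next. The optimised saddle point has N2-C6 measuring 1.92 Å at the transition state. The forecast of 1.90 Å for N2-C6 came out 0.02 Å too short, which counts as a hit. For scale, take N2-C6 measuring 1.44 Å at the product end of the path.

What about the bond that breaks? The path opens with O5-C6 measuring 1.42 Å at the reactant end of the path, and the saddle point has O5-C6 measuring 1.82 Å at the transition state. The forecast of 1.80 Å for O5-C6 came out 0.02 Å too short, which counts as a hit.

You need one more convention for what comes now: the charges are IAO charges and the bond orders are of Wiberg's kind, in the IAO basis, at B3LYP-D3(BJ)/def2-SVP. Where does the charge sit? The starting structure has a charge of -0.41 e on N2 at the reactant end of the path, and the saddle point has a charge of -0.36 e on N2 at the transition state. On the oxygen, the starting structure has a charge of -0.33 e on O5 at the reactant end of the path, and the saddle point has a charge of -0.41 e on O5 at the transition state.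

How far have the bonds come? The saddle point shows an N2-C6 bond order of 0.40 and an O5-C6 bond order of 0.43. Around C3 you find a C3-O5 bond order of 1.39 and a C3-N2 bond order of 1.43. As for progress, N2-C6 stands at 38% of its change in bond order, and O5-C6 stands at 51% of its change in bond order. The two forming and breaking bonds have made 45% of their change in bond order on average. The calculation also reports a synchronicity of 0.84 at the transition state. Along the path the bonds change in one stage.

So what does the transition state look like? The blind forecast that the transition state would be central holds: the saddle point is central.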